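`C/[CH:3]=[CH:2]/[CH2:8][O:1]/[CH:6]=[CH:4]/c1cc(F)cc(F)c1`

We begin with what the drawing gives us. A methyl group sits on C3, and the difluorophenyl ring sits on C4. O1 stands between C6 and C8, and C8 is a methylene carbon. On the board we write `C/[CH:3]=[CH:2]/[CH2:8][O:1]/[CH:6]=[CH:4]/c1cc(F)cc(F)c1>>C[C@H:3]([CH:2]=[CH2:8])[C@@H:4](c1cc(F)cc(F)c1)[CH:6]=[O:1]`.

As drawn, from left to right, this step is a Claisen-type [3,3]-sigmatropic rearrangement of an allyl vinyl or allyl aryl ether, sulfide or amine.

Reading across the arrow, C4-C3 forms and O1-C8 breaks. C6-O1 rises to a double bond, and C8-C2 rises to a double bond. C4-C6 drops to a single bond, and C2-C3 drops to a single bond. The product is an aldehyde with a terminal alkene. At the saddle point the six reacting atoms lie in a ring, in the boat shape.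

What would one say from the structures alone? The forecaster reasoned that the new carbonyl should make the step strongly exothermic. It expected the carbon-oxygen double bond to be much stronger than the carbon-carbon double bond it replaces. The loss of conjugation with the ring was expected to cost a little. For the climb, the forecaster thought that groups on both termini would slow bond formation slightly. The aryl group on C4 should ease the barrier somewhat by stabilizing radical character there. The forecaster reasoned that the two fluorines would help the bond-breaking side. The forecaster judged that a boat would be intrinsically less favourable than a chair. It expected eclipsing and poorer orbital alignment to be the cost.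

So that we all read the board alike, the level is ωB97M-V/def2-TZVP//B3LYP-D3(BJ)/def2-SVP in the gas phase, the energies are given in electronic energy and a barrier is counted from the reactant at its lowest located minimum, unless something else is named. For this saddle point the calculation gives a barrier that comes to 33.9 kcal/mol above the reactant at its lowest located minimum, in electronic energy at ωB97M-V/def2-TZVP//B3LYP-D3(BJ)/def2-SVP in the gas phase. On the height of the climb, the blind forecast of 31.0 kcal/mol for the barrier in electronic energy above the reactant at its lowest located minimum at ωB97M-V/def2-TZVP//B3LYP-D3(BJ)/def2-SVP in the gas phase was 2.9 kcal/mol too low.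

Now we walk through the kinds of energy. With zero-point energy in the count, we reach a barrier that comes to 31.9 kcal/mol above the reactant at its lowest located minimum, in electronic energy with zero-point energy at ωB97M-V/def2-TZVP//B3LYP-D3(BJ)/def2-SVP in the gas phase. Enthalpy then gives a barrier that comes to 31.7 kcal/mol above the reactant at its lowest located minimum, in enthalpy at ωB97M-V/def2-TZVP//B3LYP-D3(BJ)/def2-SVP in the gas phase. The free energy of activation is the free energy of the saddle point minus that of the reactant, the quantity that enters a rate constant. Its harmonic form brings a barrier that comes to 33.2 kcal/mol above the reactant at its lowest located minimum, in free energy (harmonic, 1 atm) at ωB97M-V/def2-TZVP//B3LYP-D3(BJ)/def2-SVP in the gas phase. The treatment of the low modes comes next, with a barrier that comes to 32.7 kcal/mol above the reactant at its lowest located minimum, in free energy (low modes after Grimme, 1 atm) at ωB97M-V/def2-TZVP//B3LYP-D3(BJ)/def2-SVP in the gas phase. The standard state closes this walk, and we have a barrier that comes to 32.7 kcal/mol above the reactant at its lowest located minimum, in free energy (low modes after Grimme, 1 M) at ωB97M-V/def2-TZVP//B3LYP-D3(BJ)/def2-SVP in the gas phase.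

Next we hold the structures still and ask about the method. With the saddle point and the minima on both sides kept as optimised at B3LYP-D3(BJ)/def2-SVP, the barrier in electronic energy above the reactant at its lowest located minimum in the gas phase comes to 27.1 kcal/mol at B3LYP-D3(BJ)/def2-SVP, 34.0 kcal/mol at M06-2X/6-311+G(d,p), 35.7 kcal/mol at M06-2X/def2-TZVP, 31.0 kcal/mol at PBE0-D3(BJ)/def2-SVP and 33.9 kcal/mol at ωB97M-V/def2-TZVP. Set beside the geometry's own level, going from B3LYP-D3(BJ)/def2-SVP to PBE0-D3(BJ)/def2-SVP//B3LYP-D3(BJ)/def2-SVP, in electronic energy in the gas phase, raises the barrier, counted from the reactant at its lowest located minimum, by 3.9 kcal/mol. On the same footing, going from B3LYP-D3(BJ)/def2-SVP to M06-2X/6-311+G(d,p)//B3LYP-D3(BJ)/def2-SVP, in electronic energy in the gas phase, raises the barrier, counted from the reactant at its lowest located minimum, by 6.9 kcal/mol. The third comparison is this one: going from B3LYP-D3(BJ)/def2-SVP to M06-2X/def2-TZVP//B3LYP-D3(BJ)/def2-SVP, in electronic energy in the gas phase, raises the barrier, counted from the reactant at its lowest located minimum, by 8.6 kcal/mol.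

Solvent comes last on our list. We take the continuum models in turn. To begin, going from the gas phase to a conductor-like polarizable continuum model of toluene at B3LYP-D3(BJ)/def2-SVP, in electronic energy, moves the barrier, counted from the reactant at its lowest located minimum, by 0.8 kcal/mol: the two values count as about the same. Then, going from the gas phase to the SMD (solvation model based on density) continuum model of toluene at B3LYP-D3(BJ)/def2-SVP, in electronic energy, moves the barrier, counted from the reactant at its lowest located minimum, by 0.0 kcal/mol: the two values count as about the same. In the third case, going from the gas phase to a conductor-like polarizable continuum model of acetonitrile at B3LYP-D3(BJ)/def2-SVP, in electronic energy, lowers the barrier, counted from the reactant at its lowest located minimum, by 1.5 kcal/mol. And in the fourth, going from the gas phase to the SMD (solvation model based on density) continuum model of acetonitrile at B3LYP-D3(BJ)/def2-SVP, in electronic energy, moves the barrier, counted from the reactant at its lowest located minimum, by 0.6 kcal/mol: the two values count as about the same.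

Where does the step lead? The path ends in a reaction energy that comes to -12.0 kcal/mol between the minima at the two ends of the path, in electronic energy at ωB97M-V/def2-TZVP//B3LYP-D3(BJ)/def2-SVP in the gas phase. The step shows a reaction energy that comes to -13.1 kcal/mol between the reactant and the product, each at its lowest located minimum, in electronic energy at ωB97M-V/def2-TZVP//B3LYP-D3(BJ)/def2-SVP in the gas phase. We also note a reaction energy that comes to -9.0 kcal/mol between the minima at the two ends of the path, in electronic energy at B3LYP-D3(BJ)/def2-SVP in the gas phase. The blind forecast of -21.0 kcal/mol for the reaction energy in electronic energy between the reactant and the product, each at its lowest located minimum at ωB97M-V/def2-TZVP//B3LYP-D3(BJ)/def2-SVP in the gas phase was 7.9 kcal/mol too low.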